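How high is the barrier of the step below, and how does its value depend on the kind of energy, the level of theory and the medium in which it is quoted?

The reaction is `C[C:6](C)=[S+:2][O-:8].N#Cc1cccc([C:4]#[CH:3])c1>>C[C:6]1(C)[S:2][O:8][CH:3]=[C:4]1c1cccc(C#N)c1`. Two methyl groups sit on C6, which is doubly bonded to S2. S2 carries O8, with a formal plus charge on sulfur and a formal minus charge on oxygen. On the other partner, C4 bears the aryl ring, whose cyano group stands meta to the alkyne, and C3 is the terminal alkyne carbon with one hydrogen. As drawn, from left to right, this step is a 1,3-dipolar cycloaddition of a sulfine (a thiocarbonyl oxide) to an alkyne. The bonds C6-C4 and O8-C3 form, C6-S2 drops to a single bond, and C4-C3 drops to a double bond. The product holds a five-membered ring of C6, S2, O8, C3 and C4.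

The forecaster reasoned that bringing C6 with its two methyl groups up to C4 with its aryl ring would raise the barrier. It reasoned that the cyano group would give limited help from the meta position. The forecaster expected the stiffer pi system of the alkyne to add to the barrier as well. The forecaster thought the sulfine would be a reasonably reactive partner. The forecaster expected an exothermic step from trading pi bonds for two new sigma bonds. It reasoned that the weak sulfur-oxygen bond in the ring would offset only part of that gain.

What follows is electronic energy at ωB97M-V/def2-TZVP on geometries from B3LYP-D3(BJ)/def2-SVP in the gas phase wherever nothing else is named, with each barrier counted from the complex of the two partners. The calculation gives a barrier of 29.3 kcal/mol in electronic energy above the complex of the two partners at ωB97M-V/def2-TZVP//B3LYP-D3(BJ)/def2-SVP in the gas phase. The blind forecast of 22.0 kcal/mol for the barrier in electronic energy above the complex of the two partners at ωB97M-V/def2-TZVP//B3LYP-D3(BJ)/def2-SVP in the gas phase came out 7.3 kcal/mol too low.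

The account of the kinds of energy starts from that bare electronic figure. Including zero-point energy yields a barrier of 29.5 kcal/mol in electronic energy with zero-point energy above the complex of the two partners at ωB97M-V/def2-TZVP//B3LYP-D3(BJ)/def2-SVP in the gas phase. The enthalpy of activation is the heat that must go in at constant pressure to take the starting complex to the saddle point, with zero-point and thermal terms included. Here that quantity appears as a barrier of 28.4 kcal/mol in enthalpy above the complex of the two partners at ωB97M-V/def2-TZVP//B3LYP-D3(BJ)/def2-SVP in the gas phase. The harmonic treatment supplies a barrier of 31.9 kcal/mol in free energy (harmonic, 1 atm) above the complex of the two partners at ωB97M-V/def2-TZVP//B3LYP-D3(BJ)/def2-SVP in the gas phase. Handling the low modes after Grimme brings a barrier of 31.0 kcal/mol in free energy (low modes after Grimme, 1 atm) above the complex of the two partners at ωB97M-V/def2-TZVP//B3LYP-D3(BJ)/def2-SVP in the gas phase. On the other standard state, the harmonic treatment supplies a barrier of 31.9 kcal/mol in free energy (harmonic, 1 M) above the complex of the two partners at ωB97M-V/def2-TZVP//B3LYP-D3(BJ)/def2-SVP in the gas phase. The treatment after Grimme on that state brings a barrier of 31.0 kcal/mol in free energy (low modes after Grimme, 1 M) above the complex of the two partners at ωB97M-V/def2-TZVP//B3LYP-D3(BJ)/def2-SVP in the gas phase.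

For the level of theory, the geometries stay fixed and only the energy evaluation changes. On the geometries optimised at B3LYP-D3(BJ)/def2-SVP, the saddle point's and those of the minima on both sides, the barrier in electronic energy above the complex of the two partners in the gas phase comes to 20.3 kcal/mol at B3LYP-D3(BJ)/def2-SVP, 22.8 kcal/mol at M06-2X/6-31G(d), 26.8 kcal/mol at ωB97X-D/6-311+G(d,p) and 29.3 kcal/mol at ωB97M-V/def2-TZVP. Against the geometry's own level, in electronic energy in the gas phase, the change from B3LYP-D3(BJ)/def2-SVP to M06-2X/6-31G(d)//B3LYP-D3(BJ)/def2-SVP raises the barrier, counted from the complex of the two partners, by 2.4 kcal/mol. Likewise, in electronic energy in the gas phase, the change from B3LYP-D3(BJ)/def2-SVP to ωB97X-D/6-311+G(d,p)//B3LYP-D3(BJ)/def2-SVP raises the barrier, counted from the complex of the two partners, by 6.5 kcal/mol.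

The continuum solvent models come last, two for each of two solvents. Going from the gas phase to a conductor-like polarizable continuum model of acetonitrile at B3LYP-D3(BJ)/def2-SVP, in electronic energy, raises the barrier, counted from the complex of the two partners, by 2.3 kcal/mol, while going from the gas phase to the SMD (solvation model based on density) continuum model of acetonitrile at B3LYP-D3(BJ)/def2-SVP, in electronic energy, raises the barrier, counted from the complex of the two partners, by 1.7 kcal/mol. In the same way, going from the gas phase to a conductor-like polarizable continuum model of toluene at B3LYP-D3(BJ)/def2-SVP, in electronic energy, raises the barrier, counted from the complex of the two partners, by 1.2 kcal/mol, while going from the gas phase to the SMD (solvation model based on density) continuum model of toluene at B3LYP-D3(BJ)/def2-SVP, in electronic energy, moves the barrier, counted from the complex of the two partners, by 0.6 kcal/mol, which counts as about the same.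

The step leads on to the ring product. The path ends with a reaction energy in electronic energy between the minima at the two ends of the path at B3LYP-D3(BJ)/def2-SVP in the gas phase that comes to -48.1 kcal/mol. The calculation also reports a reaction energy in electronic energy between the minima at the two ends of the path at ωB97M-V/def2-TZVP//B3LYP-D3(BJ)/def2-SVP in the gas phase that comes to -39.5 kcal/mol. The blind forecast of -40.0 kcal/mol for the reaction energy in electronic energy between the minima at the two ends of the path at ωB97M-V/def2-TZVP//B3LYP-D3(BJ)/def2-SVP in the gas phase came out 0.5 kcal/mol too low, which counts as a hit.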